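`CC(C)(C)[C@@H:3]1[CH:9]=[C:5](C)[O:8]1`

Of the bonds in this drawing, one has to be broken, and that is O8-C3: `CC(C)(C)[C@@H:3]1[CH:9]=[C:5](C)[O:8]1>>CC(C)(C)/[CH:3]=[CH:9]/[C:5](C)=[O:8]`. On the left is `CC1=C[C@@H](C(C)(C)C)O1`, a four-membered ring of three carbons and one oxygen with a double bond in it. On the right is `CC(=O)/C=C/C(C)(C)C`, an open chain in which a ketone carbonyl is joined to a carbon-carbon double bond. The step drawn here, read from left to right, is a four-electron ring opening of a 2H-oxete.

Walk round the ring the way you would when drawing it by hand. O8 is bonded to C3 and to C5. C5 carries a double bond to C9, and C9 is bonded back to C3. Now take what the drawing demands of each bond. O8-C3 breaks, and it is the one bond on the list that breaks. O8-C5 rises to a double bond, and that is the carbonyl of the product. C9-C3 rises to a double bond. C5-C9 drops to a single bond. No bond forms between atoms that were unconnected on the left. Counted with curly arrows, two pairs of electrons move: the pair of O8-C3 ends up between C9 and C3, and the second pair of the ring double bond ends up between C5 and O8. Nothing enters and nothing leaves, and both sides carry the same atoms.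

Now the groups on the reacting atoms. C3 bears a tert-butyl group and one hydrogen. In the ring it is the one saturated carbon and a stereocentre, drawn as a single enantiomer. C9 bears one hydrogen and no other group, and it stands between C3 and C5. C5 bears a methyl group and no hydrogen. O8 carries nothing beyond its two ring bonds. No hydrogen moves in this step: C3 keeps its hydrogen, C9 keeps its own, and the methyl group stays on C5, which makes the product a methyl ketone. On the right the stereocentre is gone. C3 is now an alkene carbon carrying the tert-butyl group, C9 is an alkene carbon carrying the acetyl group, and the double bond between them is drawn trans.

Energies are electronic, at B3LYP-D3(BJ)/def2-SVP in the gas phase, counted from the minimum at the reactant end of the path; how far a bond has come means the share made of its change in Wiberg bond order between the path's two ends. The step has a barrier of 24.3 kcal/mol and a reaction energy of -25.9 kcal/mol. The saddle point in numbers: O8-C3 2.01 Å (bond order 0.49). 49%: so far the breaking bond has come at the saddle point; over 209 steps of the class, computed alike, the median is 48%, and the middle eight tenths run from 45% to 57%: this step lies inside that span. Of these steps the half with a reaction energy of -27.6 kcal/mol or under has its saddle points at a median of 48%, the other half at 50%: 2 points apart, the more downhill half the less far along, but step by step the tie is weak (a correlation of +0.23 between reaction energy and progress; under +0.50): in this class the two halves do not part clearly; this step is of the less downhill half. Its class beside two others computed alike, in the order of their median reaction energies; each gives that median and the median of how far the bonds have come at the saddle points: 165 steps of the kind a Curtius rearrangement: -47.7 kcal/mol, 35%; this step's own class, 209 steps: -27.6 kcal/mol, 48%; 408 steps of the kind a cheletropic loss of sulfur dioxide from a 3-sulfolene to a diene: +1.1 kcal/mol, 54%. A next step of this step's class has 9 points to allow for around the class's median: eight of ten or more of its steps keep within that. At the more reliable ωB97M-V/def2-TZVP the median reaction energy for the Curtius rearrangement would be about -56 kcal/mol in place of -47.7 kcal/mol. At ωB97M-V/def2-TZVP the median reaction energy for the cheletropic loss of sulfur dioxide from a 3-sulfolene to a diene would be about +14 kcal/mol in place of +1.1 kcal/mol.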